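The step as drawn: `CC[N+:7](=[CH2:4])[O-:3].C[C:8]#[C:1]c1ccco1>>CC[N:7]1[CH2:4][C:8](C)=[C:1](c2ccco2)[O:3]1`.

On the left, N7 carries an ethyl group, a double bond to the methylene end C4, and O3. N7 bears the positive formal charge and O3 the negative one. In the other molecule, C8 and C1 are the two ends of a triple bond. C8 carries a methyl group, and C1 carries a furan ring, joined through the ring carbon next to the furan oxygen. Two bonds form: C4-C8 and O3-C1. So the methylene end goes to the methyl-bearing carbon, and the oxygen goes to the furan-bearing carbon. On the right, N7, C4, C8, C1 and O3 make a ring of five atoms, and the formal charges are gone. C4-N7 drops to a single bond, and C8-C1 is drawn as a double bond in the product. The ethyl group stays on N7. At the saddle point the reacting atoms form a ring of five atoms.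

The step drawn here, read from left to right, is a 1,3-dipolar cycloaddition of a nitrone to an alkyne.

The saddle point and the minima on both sides were optimised at B3LYP-D3(BJ)/def2-SVP in the gas phase. Every other level here is a single point on those geometries. What does going from the geometry's own level to each of the others do to the barrier? How high is the barrier at each level? And what is the reaction energy at each?

One convention before any energy: unless something else is named, barriers are counted from the separated molecules and given in electronic energy, in the gas phase, at B3LYP-D3(BJ)/def2-SVP.

Take the shifts one level at a time, beginning with the level that changes only the basis set. With B3LYP-D3(BJ)/def2-SVP as the reference, B3LYP-D3(BJ)/6-31G(d)//B3LYP-D3(BJ)/def2-SVP moves the barrier, counted from the separated molecules, by no more than 0.6 kcal/mol, in electronic energy in the gas phase: the two values count as about the same. Next, a level that changes both parts of the name. With B3LYP-D3(BJ)/def2-SVP as the reference, PBE0-D3(BJ)/def2-TZVP//B3LYP-D3(BJ)/def2-SVP gives a barrier, counted from the separated molecules, that is 3.2 kcal/mol higher, in electronic energy in the gas phase. The remaining two levels share one basis set. With B3LYP-D3(BJ)/def2-SVP as the reference, M06-2X/6-311+G(d,p)//B3LYP-D3(BJ)/def2-SVP gives a barrier, counted from the separated molecules, that is 5.6 kcal/mol higher, in electronic energy in the gas phase. With B3LYP-D3(BJ)/def2-SVP as the reference, ωB97X-D/6-311+G(d,p)//B3LYP-D3(BJ)/def2-SVP gives a barrier, counted from the separated molecules, that is 6.0 kcal/mol higher, in electronic energy in the gas phase.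

Now the barriers themselves, starting from the reference. For that reference the calculation gives a 9.6 kcal/mol barrier in electronic energy above the separated molecules at B3LYP-D3(BJ)/def2-SVP in the gas phase. In the same order, next comes a 9.0 kcal/mol barrier in electronic energy above the separated molecules at B3LYP-D3(BJ)/6-31G(d)//B3LYP-D3(BJ)/def2-SVP in the gas phase. The second single point has a 12.8 kcal/mol barrier in electronic energy above the separated molecules at PBE0-D3(BJ)/def2-TZVP//B3LYP-D3(BJ)/def2-SVP in the gas phase. The third one has a 15.2 kcal/mol barrier in electronic energy above the separated molecules at M06-2X/6-311+G(d,p)//B3LYP-D3(BJ)/def2-SVP in the gas phase. The fourth one closes the series with a 15.6 kcal/mol barrier in electronic energy above the separated molecules at ωB97X-D/6-311+G(d,p)//B3LYP-D3(BJ)/def2-SVP in the gas phase.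

Now the reaction energies, with the levels in the same order. The reference has a reaction energy that comes to -48.7 kcal/mol in electronic energy between the separate, relaxed molecules of the two sides at B3LYP-D3(BJ)/def2-SVP in the gas phase. Next stands a reaction energy that comes to -50.5 kcal/mol in electronic energy between the separate, relaxed molecules of the two sides at B3LYP-D3(BJ)/6-31G(d)//B3LYP-D3(BJ)/def2-SVP in the gas phase. The second single point has a reaction energy that comes to -50.0 kcal/mol in electronic energy between the separate, relaxed molecules of the two sides at PBE0-D3(BJ)/def2-TZVP//B3LYP-D3(BJ)/def2-SVP in the gas phase. The third one has a reaction energy that comes to -48.2 kcal/mol in electronic energy between the separate, relaxed molecules of the two sides at M06-2X/6-311+G(d,p)//B3LYP-D3(BJ)/def2-SVP in the gas phase. The fourth one has a reaction energy that comes to -47.4 kcal/mol in electronic energy between the separate, relaxed molecules of the two sides at ωB97X-D/6-311+G(d,p)//B3LYP-D3(BJ)/def2-SVP in the gas phase.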